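The anion `c1c[c:5]([C:9](=[O:1])[N-:4][Cl:6])co1` has a five-membered furan ring with one side chain. That side chain is attached to the ring carbon C5 through the carbonyl carbon C9. C9 holds the oxygen O1 by a double bond and the nitrogen N4 by a single bond. N4 is drawn as the anionic centre and also carries the chlorine Cl6. C5 stands one ring carbon away from the ring oxygen. The step as drawn is `c1c[c:5]([C:9](=[O:1])[N-:4][Cl:6])co1>>c1c[c:5]([N:4]=[C:9]=[O:1])co1.[Cl-:6]`.

The step drawn here, read from left to right, is a Hofmann rearrangement of an N-haloamide anion to an isocyanate and a halide ion.

One bond forms, C5-N4, and two break, C5-C9 and N4-Cl6. The ring carbon C5 thus exchanges C9 for N4 as its neighbour, and C9-N4 rises to a double bond. In the isocyanate `[O:1]=[C:9]=[N:4][c:5]1ccoc1`, C9 stands between N4 and O1, and Cl6 appears as the free chloride `[Cl-]`. The ring is drawn alike on both sides of the arrow. What the drawing leaves open is how these changes are arranged along the path: where the transition state lies, how high it stands, and in what sequence the bonds change. On those matters this discussion keeps to the calculated path.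

Barriers are counted from the minimum at the reactant end of the path; the geometries were optimised in that medium too; unless something else is named they are given in electronic energy, in a conductor-like polarizable continuum model of water, at B3LYP-D3(BJ)/ma-def2-SVP (with p functions on hydrogen). Bond orders are Wiberg bond orders in the IAO basis.

N4 takes part in two of the bonds that change, C5-N4 and N4-Cl6, and it is the atom to look at. At 25% of the stretch of the path in which the bonds change the electronic energy at B3LYP-D3(BJ)/ma-def2-SVP (with p functions on hydrogen) in a conductor-like polarizable continuum model of water is 12.5 kcal/mol above the minimum at the reactant end of the path, with C5-N4 at 2.11 Å (bond order 0.16), C5-C9 at 1.54 Å (0.84), N4-Cl6 at 2.22 Å (0.61).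

Where does the transition state lie? The transition state comes at 39% of the stretch of the path in which the bonds change, and judged by how far the bond changes have come, the transition state is central.

How high does it stand? The calculation gives a 15.8 kcal/mol barrier in electronic energy above the minimum at the reactant end of the path at B3LYP-D3(BJ)/ma-def2-SVP (with p functions on hydrogen) in a conductor-like polarizable continuum model of water. Beside it stands a 23.2 kcal/mol barrier in electronic energy above the minimum at the reactant end of the path at ωB97M-V/def2-TZVP//B3LYP-D3(BJ)/ma-def2-SVP (with p functions on hydrogen) in a conductor-like polarizable continuum model of water.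

Do C5-N4, C5-C9 and N4-Cl6 change together or one after the other? Along the path N4-Cl6 changes before C5-N4, and along the path N4-Cl6 changes before C5-C9.

Where does each of these bonds reach the midpoint of its change? N4-Cl6 reaches half of its change at 32% of the stretch of the path in which the bonds change, C5-N4 reaches half of its change at 49% of that stretch, and C5-C9 reaches half of its change at 56% of that stretch.

Which of them has come furthest at the transition state? At the transition state, N4-Cl6 is further along than C5-N4, and N4-Cl6 is further along than C5-C9 at the transition state.

The path has a single stage.

C5 is the atom to look at next, the ring carbon that belongs to both C5-N4 and C5-C9. At 74% of the stretch of the path in which the bonds change the electronic energy at B3LYP-D3(BJ)/ma-def2-SVP (with p functions on hydrogen) in a conductor-like polarizable continuum model of water is 9.5 kcal/mol below the minimum at the reactant end of the path, with C5-N4 at 1.49 Å (bond order 0.86), C5-C9 at 1.87 Å (0.20), N4-Cl6 at 2.85 Å (0.01).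

At 74% of that stretch the path is not yet at its end: the energy there lies 33.8 kcal/mol above the minimum at the product end of the path. The step has a reaction energy in electronic energy between the minima at the two ends of the path at B3LYP-D3(BJ)/ma-def2-SVP (with p functions on hydrogen) in a conductor-like polarizable continuum model of water that comes to -43.3 kcal/mol. B3LYP-D3(BJ)/ma-def2-SVP puts this step's reaction energy too low: on the same geometries ωB97M-V/def2-TZVP gives -34.6 kcal/mol.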